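Next to the reacting atoms of this bicyclic lactone stand a ring methylene group and a ring carbon that carries a phenyl ring with a trifluoromethyl group in the meta position: `O=[C:5]1[C@@H:4]2C[C@@H](c3cccc(C(F)(F)F)c3)[C@@H:1]([CH:6]=[CH:3]2)[O:2]1>>O=[C:5]=[O:2].FC(F)(F)c1cccc([C@@H]2C[CH:4]=[CH:3][CH:6]=[CH:1]2)c1`. As drawn, from left to right, this step is a retro-Diels-Alder loss of carbon dioxide from the bicyclic adduct of a 2-pyrone and an alkene. C1 and C4 are the two bridgeheads, and each bears one hydrogen. Three bridges of two atoms join them: the alkene carbons C6 and C3, the lactone atoms O2 and C5, and a saturated pair of carbons. Any two of these bridges close a six-membered ring. Besides its hydrogen, C1 bears the ring oxygen O2, the alkene carbon C6 and the aryl-bearing carbon. C4 bears the carbonyl carbon C5, the alkene carbon C3 and the methylene group. C5 has a double bond to its unlabelled oxygen and a single bond to O2. Two bonds break: C4-C5 and C1-O2. The lactone bridge leaves as carbon dioxide, `O=[C:5]=[O:2]`, in which O2-C5 rises to a double bond. In the ring left behind, `FC(F)(F)c1cccc([C@H]2[CH:1]=[CH:6][CH:3]=[CH:4]C2)c1`, C4-C3 and C6-C1 each rise to a double bond, and C3-C6 drops to a single bond. This new diene spans C4 to C1, with one hydrogen on each of its four carbons. Electronic energies in the gas phase, barriers from the reactant at its lowest located minimum; both levels on geometries from B3LYP-D3(BJ)/def2-SVP. The barrier of this step: 39.5 kcal/mol at M06-2X/def2-TZVP; 38.9 kcal/mol at ωB97M-V/def2-TZVP; the move, -0.6 kcal/mol. The class's own record, 244 steps computed alike: a median move of -0.5 kcal/mol, eight of ten from -0.7 kcal/mol to -0.2 kcal/mol: this step lies inside that span. For a next step of this class computed alike: add the class's median to the barrier at M06-2X/def2-TZVP and allow for 0.3 kcal/mol: in eight of ten or more of these steps the sum lay that near the barrier at ωB97M-V/def2-TZVP. If nothing is added, this step's barrier at M06-2X/def2-TZVP is 0.6 kcal/mol off the one at ωB97M-V/def2-TZVP; the sum with the median, 39.0 kcal/mol, is 0.1 kcal/mol off, within the allowance. This step belongs to the 244 steps counted.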